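The bonds that have to be made and broken are read off the reaction as drawn, `CC(C)(C)[C:9](/[CH:7]=[CH:5]\[O:8][C:3](C)=O)=[O:2]>>CC(C)(C)/[C:9](=[CH:7]/[CH:5]=[O:8])[O:2][C:3](C)=O`. O2-C3 forms and O8-C3 breaks, and these are the only two bonds in which atoms change partners. The reactant is `CC(=O)O/C=C\C(=O)C(C)(C)C` and the product is `CC(=O)O/C(=C\C=O)C(C)(C)C`. As drawn, from left to right, this step is a 1,5-shift of an acyl group between the two oxygens of an enol ester of a 1,3-dicarbonyl compound.

What does the reactant look like around these atoms? C9 carries a tert-butyl group, is doubly bonded to O2 and is singly bonded to C7. C7 and C5 are joined by a double bond, and each of them carries one hydrogen. C5 carries O8, and O8 carries C3, the carbon of an acetyl group. C3 therefore bears a methyl group and a carbonyl oxygen of its own. One end of the chain is a ketone, with the tert-butyl group on its carbonyl carbon, and the other end is an enol acetate. Neither molecule as drawn holds a ring.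

What does the product look like around the same atoms? The acetyl group now stands on O2, and O2 is singly bonded to C9. C9 still carries the tert-butyl group and is now doubly bonded to C7. C5 carries one hydrogen and is doubly bonded to O8, which makes it the carbon of an aldehyde.

Which other bonds change? Four of them, all visible in the drawn structures. C9-C7 rises to a double bond and C5-O8 rises to a double bond. O2-C9 drops to a single bond and C7-C5 drops to a single bond. The double bonds of the chain O2, C9, C7, C5, O8 thus exchange places, in the same step in which the acetyl group passes from O8 to O2.

What stays as it was? The five atoms of that chain keep their sequence, no hydrogen changes place, and C3 keeps its methyl group and its carbonyl oxygen. The two inner ends of the chain carry different groups: C9 bears the tert-butyl group, whereas C5 bears a hydrogen, and C7 between them bears a hydrogen as well.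

How far along the path from reactant to product does the saddle point of this step lie, and where does that stand among steps of its kind?

Counted from the minimum at the reactant end of the path, the energies are electronic, at B3LYP-D3(BJ)/def2-SVP in the gas phase; how far a bond has come is measured by the share made of its change in Wiberg bond order from end to end of the path. This step's barrier is 12.2 kcal/mol and its reaction energy -0.5 kcal/mol. At the saddle point O2-C3 measures 1.76 Å (bond order 0.45) and O8-C3 measures 1.76 Å (bond order 0.46).

At the saddle point the two forming and breaking bonds have come 49% of their way on the mean; its class, 73 steps computed alike, has a median of 50%, with eight of ten from 49% to 51%: this step lies at the lower edge of that span, within a point of its end. Cut in two at their median reaction energy, +0.3 kcal/mol, these steps stand so: the half with the lower reaction energies has its saddle points at a median of 50%, the other half at 51%: within a point of each other: in this class the two halves do not part; this step is of the half with the lower reaction energies. Beside two other classes computed alike, from the most downhill on, each with its median reaction energy and the median of how far the bonds have come at its saddle points: 123 steps of the kind a 1,3-dipolar cycloaddition of an azomethine ylide to an alkyne: -67.2 kcal/mol, 21%; 342 steps of the kind a [2+2] cycloaddition of a ketene with a carbonyl compound to a beta-lactone: -30.7 kcal/mol, 34%; this step's own class, 73 steps: +0.3 kcal/mol, 50%. Eight of ten or more of the steps of this step's class keep within one point of its median; allow for as much on a next step of the class.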